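Which bonds have to be made and broken in `[CH:3]#[N+:1][CH2-:5].CC(=O)N(C)[C:6](C)=[CH2:8]>>CC(=O)N(C)[C@@:6]1(C)[CH2:5][N:1]=[CH:3][CH2:8]1`, and what does the barrier of this step say for a next step of the same class?

The step drawn here, read from left to right, is a 1,3-dipolar cycloaddition of a nitrile ylide to an alkene.

Two bonds have to be made, C3-C8 and C5-C6, and none of the bonds drawn has to be broken. The double bond C8-C6 drops to a single bond. The nitrile ylide is a chain of three heavy atoms, C3, N1 and C5. C3 carries one hydrogen and is joined to N1 by a triple bond. N1 bears the formal positive charge. C5 carries two hydrogens and the formal negative charge, and a single bond joins it to N1. Nothing but hydrogen sits on the two carbon ends of this chain.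

The alkene has two unlike ends. C8 is a methylene end and carries two hydrogens. C6 carries a methyl group and an amide nitrogen, and that nitrogen bears a second methyl group and an acetyl group. The amide group appears unchanged on both sides of the arrow. The ends pair up as drawn: C3 of the ylide bonds to the methylene end C8, and C5 bonds to the substituted carbon C6.

The product is neutral as drawn and holds a new five-membered ring. In that ring C6 is a quaternary carbon that keeps its methyl group and its amide nitrogen and now bears C5 and C8. C5 and C8 are methylene carbons, C3 keeps its one hydrogen and stands joined to N1 by a double bond, and the formal charges on N1 and C5 are gone.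

On geometries from B3LYP-D3(BJ)/def2-SVP throughout: electronic energies in the gas phase, with barriers from the separated molecules.

From B3LYP/def2-SVP to B3LYP-D3(BJ)/def2-SVP this step's barrier goes from 15.1 kcal/mol to 7.8 kcal/mol: by -7.3 kcal/mol.

For that change the class's median is -7.1 kcal/mol over 104 steps computed alike; eight of ten lie between -8.1 kcal/mol and -6.3 kcal/mol; this step lies inside that span.

What to allow for on a next step of this class computed alike: 1.0 kcal/mol around the barrier at B3LYP/def2-SVP with the class's median added, as in eight of ten or more of these steps.

For this step the sum is 8.0 kcal/mol and the barrier at B3LYP-D3(BJ)/def2-SVP 7.8 kcal/mol: 0.2 kcal/mol apart, within the allowance; taken as it is, the barrier at B3LYP/def2-SVP misses that at B3LYP-D3(BJ)/def2-SVP by 7.3 kcal/mol; this step is one of the 104 steps counted.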